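Bonds to make and break, read off `C/[N:9]=[N+:2](\C)[N-:6]C(=O)CC#N.Br[C:4]#[CH:7]>>C[N:9]1[N:2](C)[N:6](C(=O)CC#N)[CH:7]=[C:4]1Br`: N9-C4 and N6-C7 are the two that form, and the drawing has none that breaks. As drawn, from left to right, this step is a 1,3-dipolar cycloaddition of an azimine to an alkyne. The azimine is a chain of three nitrogens, with N9 and N6 at its ends and N2 in the middle. N9 carries a methyl group and is double-bonded to N2, which carries the formal positive charge and a second methyl group. N6 carries the formal negative charge and an acyl group, whose carbonyl carbon is joined to a methylene that bears the cyano group. The other molecule is bromoacetylene: C4 holds the bromine, C7 holds the hydrogen, and a triple bond joins the two. N9-N2 drops to a single bond. C4-C7 drops to a double bond. The product has no formal charges, and its five-membered ring holds three nitrogens in a row and two carbons. The level is B3LYP-D3(BJ)/def2-SVP throughout, and the kind of energy is electronic; no structure was relaxed in a solvent model: each such model acts on the gas-phase geometries as they are; barriers are heights above the separated molecules. This step's barrier stands at 9.0 kcal/mol in a conductor-like polarizable continuum model of acetonitrile and at 7.6 kcal/mol in the SMD (solvation model based on density) continuum model of acetonitrile; the shift with the change of model is -1.4 kcal/mol. With 418 steps of this class counted, the shift of the barrier has -1.0 kcal/mol as its median and -1.5 kcal/mol to -0.5 kcal/mol as the span of eight in ten; this step, itself counted, lies within that span. If a further step of this class is in question, the barrier in the SMD model of acetonitrile is estimated as the one in the conductor-like model of acetonitrile less 1.0 kcal/mol, the margin being 0.5 kcal/mol, the farthest that the span runs from its median; the margin is on the shift alone, not on how true either model is. With this step's own numbers the rule reads 9.0 kcal/mol less 1.0 kcal/mol, or 8.0 kcal/mol; the barrier computed in the SMD model of acetonitrile is 7.6 kcal/mol, and that leaves 0.4 kcal/mol, inside the margin; had nothing been taken off, 1.4 kcal/mol would lie between the two.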